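I begin with the drawing the forecaster saw: `O=[C:5]1[CH2:7][C@@:2](C2OCCO2)(C(F)(F)F)[O:6]1>>O=[C:5]=[O:6].FC(F)(F)[C:2](C1OCCO1)=[CH2:7]`. The forecaster thought of a four-membered ring coming apart. The step drawn here, read from left to right, is a loss of carbon dioxide from a beta-lactone ([2+2] cycloreversion to an alkene).

I read the drawing myself, atom by atom. The lactone ring has four atoms. C2 bears the trifluoromethyl group and the dioxolanyl group. C7 is a methylene carbon. C5 carries the carbonyl oxygen. C7-C5 breaks. C2-O6 breaks. C7-C2 rises to a double bond. O6-C5 rises to a double bond. Carbon dioxide leaves, and an alkene stays behind. That settles the bookkeeping.

Now the forecaster's reasoning, step by step. The forecaster argued that the two bonds would go in one uneven motion. The forecaster expected the oxygen to carry electron density onto the leaving carbon dioxide fragment and C2 to take on positive character. It reasoned that the trifluoromethyl group on C2 should disfavour that positive charge. It thought this should even out the timing of the two cleavages and raise the barrier. The dioxolanyl group was thought to offer no compensation. The forecaster judged that the four-membered ring and the stable carbon dioxide would keep the barrier from being prohibitive. The forecaster guessed a figure for the barrier. The forecaster guessed a length for each breaking bond. Each should be stretched beyond its normal length and short of full separation. The forecaster pictured the transition state as central between reactant and products.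

I leave the forecast there and turn to the calculation. I need the convention for energies before anything else. Barriers are counted from the reactant at its lowest located minimum; unless something else is named they are given in free energy (harmonic, 1 M), in the gas phase, at ωB97M-V/def2-TZVP//B3LYP-D3(BJ)/def2-SVP.

I look for the saddle point. The calculation locates it with a single imaginary frequency of 837i cm-1. Its motion is shared out between the two breaking bonds: C7-C5 makes up 73% of the stretching of the two breaking bonds in the imaginary mode, and C2-O6 makes up 27% of the stretching of the two breaking bonds in the imaginary mode.

How high is the climb? On the geometries optimised at B3LYP-D3(BJ)/def2-SVP, the saddle point's and those of the minima on both sides, the barrier in free energy (harmonic, 1 M) above the reactant at its lowest located minimum in the gas phase comes to 39.1 kcal/mol at B3LYP-D3(BJ)/def2-SVP, 39.9 kcal/mol at B3LYP/6-31G(d), 38.9 kcal/mol at B3LYP-D3(BJ)/6-31G(d), 47.6 kcal/mol at M06-2X/6-31G(d) and 44.9 kcal/mol at ωB97M-V/def2-TZVP. The blind forecast of 42.0 kcal/mol for the barrier in free energy (harmonic, 1 M) above the reactant at its lowest located minimum at ωB97M-V/def2-TZVP//B3LYP-D3(BJ)/def2-SVP in the gas phase came out 2.9 kcal/mol too low.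

I check the medium next. Going from the gas phase to the SMD (solvation model based on density) continuum model of acetonitrile at B3LYP-D3(BJ)/def2-SVP, in electronic energy, moves the barrier, counted from the reactant at its lowest located minimum, by 0.1 kcal/mol, which counts as about the same. Going from the gas phase to the SMD (solvation model based on density) continuum model of toluene at B3LYP-D3(BJ)/def2-SVP, in electronic energy, moves the barrier, counted from the reactant at its lowest located minimum, by 0.2 kcal/mol, which counts as about the same.

What about the two ends of the step? For the overall change I write down a reaction energy in free energy (harmonic, 1 M) between the separate, relaxed molecules of the two sides at ωB97M-V/def2-TZVP//B3LYP-D3(BJ)/def2-SVP in the gas phase that comes to -19.1 kcal/mol.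

Geometry now, one bond at a time. The path opens with C7-C5 at 1.52 Å at the reactant end of the path. Next comes C7-C5 at 1.82 Å at the transition state. The forecast of 2.00 Å for C7-C5 came out 0.18 Å too long.

I move to the other breaking bond. The path opens with C2-O6 at 1.45 Å at the reactant end of the path. Then comes C2-O6 at 2.12 Å at the transition state. The forecast of 2.10 Å for C2-O6 came out 0.02 Å too short, which counts as a hit.

Lengths are done. I want the electronic side of the same geometry. The bond orders are of Wiberg's kind, in the IAO basis and the charges are IAO charges, at B3LYP-D3(BJ)/def2-SVP. The breaking bonds show a bond order of 0.51 for C7-C5 at the transition state and a bond order of 0.20 for C2-O6. The other two changing bonds show a bond order of 1.30 for C7-C2 and a bond order of 1.46 for O6-C5.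

How far have the bonds come? C7-C5 has covered 46% of the way to its product bond order, and C2-O6 has covered 78% of the way to its product bond order. The two breaking bonds have made 62% of their change in bond order on average. The blind forecast that the transition state would be central does not hold: the transition state is late.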